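How high is the barrier for `C[Si](C)(C)[C:6]#[N+:4][O-:9].CO[C:8]#[CH:5]>>CO[c:8]1[o:9][n:4][c:6]([Si](C)(C)C)[cH:5]1`, and how much does that number depend on the level of theory?

Two new bonds have to be made: C6-C5 and O9-C8. C6 is the carbon that bears the trimethylsilyl group, and C5 is the alkyne carbon that bears the hydrogen. O9 is the oxygen attached to N4, and C8 is the alkyne carbon that bears the methoxy group. The drawing marks no bond as broken outright. C6-N4 and C5-C8 are drawn as triple bonds in the reactants, and in the product both stand inside the new ring, which has five atoms: O9, N4, C6, C5 and C8.

As drawn, from left to right, this step is a 1,3-dipolar cycloaddition of a nitrile oxide to an alkyne.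

The structures leave three things open. How high is the saddle point above the complex of the two partners? What is the energy change over the whole step? How far does each number differ from one level to the next?

The geometries come from one optimisation, at B3LYP-D3(BJ)/def2-SVP: the saddle point, where the reacting atoms form a ring of five atoms, and the minima on both sides. Every other level is a single point on those same structures. Read every energy as electronic energy at B3LYP-D3(BJ)/def2-SVP in the gas phase unless the sentence names something else, and every barrier as measured from the complex of the two partners.

The optimised saddle point carries a barrier above the complex of the two partners, in electronic energy at B3LYP-D3(BJ)/def2-SVP in the gas phase that comes to 20.9 kcal/mol. The whole step comes with a reaction energy of -68.8 kcal/mol between the minima at the two ends of the path, in electronic energy at B3LYP-D3(BJ)/def2-SVP in the gas phase.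

Now keep the basis set and take the dispersion term out of the energy. That single point brings a barrier above the complex of the two partners, in electronic energy at B3LYP/def2-SVP//B3LYP-D3(BJ)/def2-SVP in the gas phase that comes to 22.1 kcal/mol. The step then comes with a reaction energy of -67.9 kcal/mol between the minima at the two ends of the path, in electronic energy at B3LYP/def2-SVP//B3LYP-D3(BJ)/def2-SVP in the gas phase. At B3LYP-D3(BJ)/def2-SVP, in electronic energy, the D3(BJ) dispersion term lowers the barrier, counted from the complex of the two partners, by 1.2 kcal/mol.

Next, change the basis set and put the dispersion term back. On the same structures the calculation arrives at a barrier above the complex of the two partners, in electronic energy at B3LYP-D3(BJ)/6-31G(d)//B3LYP-D3(BJ)/def2-SVP in the gas phase that comes to 19.5 kcal/mol. Beside it stands a reaction energy of -72.7 kcal/mol between the minima at the two ends of the path, in electronic energy at B3LYP-D3(BJ)/6-31G(d)//B3LYP-D3(BJ)/def2-SVP in the gas phase. From B3LYP-D3(BJ)/def2-SVP to B3LYP-D3(BJ)/6-31G(d)//B3LYP-D3(BJ)/def2-SVP the barrier, counted from the complex of the two partners, falls by 1.4 kcal/mol; both barriers are in electronic energy in the gas phase.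

Finally, keep that basis set and leave the dispersion term out once more. The last single point yields a barrier above the complex of the two partners, in electronic energy at B3LYP/6-31G(d)//B3LYP-D3(BJ)/def2-SVP in the gas phase that comes to 20.7 kcal/mol. The step here carries a reaction energy of -71.8 kcal/mol between the minima at the two ends of the path, in electronic energy at B3LYP/6-31G(d)//B3LYP-D3(BJ)/def2-SVP in the gas phase. From B3LYP-D3(BJ)/def2-SVP to B3LYP/6-31G(d)//B3LYP-D3(BJ)/def2-SVP the barrier, counted from the complex of the two partners, moves by 0.2 kcal/mol, which counts as about the same; both barriers are in electronic energy in the gas phase.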